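In `[CH:8]#[N+:7][CH2-:1].C[C:9](C1CCC1)=[CH2:5]>>C[C@@:9]1(C2CCC2)[CH2:1][N:7]=[CH:8][CH2:5]1`, two bonds have to be made, C8-C5 and C1-C9. C5-C9 drops to a single bond. C9 carries the methyl group and the cyclobutyl ring, and C5 is the terminal methylene carbon of the alkene. The atoms C9, C1, N7, C8 and C5 close a five-membered ring in the product, and the carbon-nitrogen triple bond of the ylide appears there as a double bond.

The step drawn here, read from left to right, is a 1,3-dipolar cycloaddition of a nitrile ylide to an alkene.

Where do the structures behind the energies come from? The saddle point and the minima on both sides were optimised at B3LYP-D3(BJ)/def2-SVP, in the gas phase. Every other level used here is a single point on those geometries. Two things are open: how high the barrier of this step is at each level, and how far the numbers differ from one level to another.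

Start with the height of the barrier. Unless something else is named, barriers are counted from the separated molecules and given in electronic energy, in the gas phase, at B3LYP-D3(BJ)/def2-SVP. Reaching the saddle point from the two reactants costs a 7.6 kcal/mol barrier in electronic energy above the separated molecules at B3LYP-D3(BJ)/def2-SVP in the gas phase.

What do the single points give for the same saddle point? The next calculation yields a 15.0 kcal/mol barrier in electronic energy above the separated molecules at B3LYP/def2-SVP//B3LYP-D3(BJ)/def2-SVP in the gas phase. The remaining one yields a 10.0 kcal/mol barrier in electronic energy above the separated molecules at ωB97X-D/def2-SVP//B3LYP-D3(BJ)/def2-SVP in the gas phase.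

What about the step as a whole, from the reactants to the ring? The optimised minima come with a reaction energy that comes to -68.6 kcal/mol in electronic energy between the separate, relaxed molecules of the two sides at B3LYP-D3(BJ)/def2-SVP in the gas phase. The next single point on those minima yields a reaction energy that comes to -60.9 kcal/mol in electronic energy between the separate, relaxed molecules of the two sides at B3LYP/def2-SVP//B3LYP-D3(BJ)/def2-SVP in the gas phase. The remaining one yields a reaction energy that comes to -78.1 kcal/mol in electronic energy between the separate, relaxed molecules of the two sides at ωB97X-D/def2-SVP//B3LYP-D3(BJ)/def2-SVP in the gas phase.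

How far apart, then, do the barriers of this step lie? With B3LYP-D3(BJ)/def2-SVP as the reference, B3LYP/def2-SVP//B3LYP-D3(BJ)/def2-SVP gives a barrier, counted from the separated molecules, that is 7.4 kcal/mol higher, in electronic energy in the gas phase. Then the other single point: with B3LYP-D3(BJ)/def2-SVP as the reference, ωB97X-D/def2-SVP//B3LYP-D3(BJ)/def2-SVP gives a barrier, counted from the separated molecules, that is 2.4 kcal/mol higher, in electronic energy in the gas phase.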